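`Cc1ncc2c[c:8](-c3c(Cl)cccc3Cl)[c:4]([NH:1][C:7]([CH2:3]NC(OCc3ccccc3)=[O:5])=[O:6])nc2n1` You asked what it costs to turn this amide, and the answer begins at the far end of the drawing. Start at the methyl group, which sits on a six-membered ring carrying two nitrogens. That ring is fused to a second six-membered ring with one nitrogen, and together they form the bicyclic core. On the second ring, C8 holds a phenyl ring with a chlorine on each carbon flanking the link. Its neighbour C4 stands beside the ring nitrogen and holds N1, which carries H1 and the carbonyl carbon C7. C7 bears O6 and the methylene C3, and from C3 a carbamate arm runs through a nitrogen to a carbonyl with O5 and on to a benzyl group. The moving part is C7-N1. What happens here is a turn about the bond from carbon to nitrogen in an N-aryl amide. Keep O6 as your reference point. At the start C4 stands on the side of O6, and at the end H1 does. Both geometries and energies are those of a neural network potential named OrbMol v2.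

A forecaster went first, with the drawing, the type of step and a note on the start, and no number in hand. The forecaster traced the barrier mainly to breaking the overlap between the lone pair on N1 and the carbonyl, and reasoned that the electron-poor ring competed for that pair and brought the barrier below that of a simple alkyl amide. At the saddle point, the forecaster thought, the lone pair could turn toward the ring and recover some stabilisation, while the electron-withdrawing methylene arm offset this slightly. The end looked clearly higher, with the bicyclic ring beside C3 and its carbamate arm, O6 near H1 without a favourable contact, and the dipoles less well aligned. The dichlorophenyl group on C8, however, seemed to crowd the start already and twist the amide out of the ring plane, removing part of that preference. A weak contact between H1 and the carbamate nitrogen was also credited to the start. At the saddle point, C7-N1 was pictured losing its partial double bond and stretching almost to a single bond.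

Here is what the calculation found. Energies are gas-phase electronic energy, counted from the starting minimum. The answer to your question is a barrier of 7.9 kcal/mol. The barrier is that of one initial conformer. For the barrier the forecast was 17.0 kcal/mol, 9.1 kcal/mol too high. The same profile gives 9.1 kcal/mol for the reverse step. The step ends 1.2 kcal/mol below its start. The forecast of 4.0 kcal/mol for the end minus the start lay 5.2 kcal/mol too high.

Turn now to the bond itself. At the start C7-N1 is 1.39 Å, at the saddle point 1.44 Å, at the end 1.40 Å. For the axis at the transition state the guess, 1.44 Å, equals what was computed. Next, read the torsions around N1. At the saddle point the torsion O6-C7-N1-H1 comes to 119°; it is about 170° at the start and about 15° at the end. The dihedral angle O6-C7-N1-C4 reads -95° at the transition state, against about -10° at the start and about -155° at the end. At the transition state both groups on N1 lean away from O6, one on each face of the carbonyl plane. Then look at the atoms that hold N1. At the saddle point the total of the bond angles around N1 comes to about 350°; it is 360° at the start and 358° at the end. The twist about C4-N1 (zero when flat) is about 15° at the start, about 5° at the saddle point and about 5° at the end. OrbMol v2 approximates ωB97M-V in def2-TZVPD. Finally, follow the arm beyond C7. The group joined through C7-C3 turns as well. C7-C3 is 1.52 Å at the saddle point, against 1.53 Å at the start and 1.52 Å at the end. O5 on that arm gives another distance to track. The contact H1···O5 is 2.0 Å at the start, 2.2 Å at the saddle and 3.9 Å at the end. Keep one last pathway in view. Just one of the two ways over the top was followed.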